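Bonds to make and break in `C[C:7](=[CH2:5])[CH-:2][N+:3](c1ccccc1F)=[CH2:6]>>C[C:7]1=[CH:2][N:3](c2ccccc2F)[CH2:6][CH2:5]1`, by label: C6-C5 is the new bond, and no bond is lost outright. The step drawn here, read from left to right, is a 1,5-electrocyclisation of a C-vinyl azomethine ylide. On the left stands an open chain with two formal charges that cancel: a plus on N3, a minus on C2. At its two ends are methylene carbons, C6 double-bonded to N3 and C5 double-bonded to C7, and these ends are the pair that has to meet. The chain runs C6, N3, C2, C7, C5, so joining the ends closes a ring. On the right stands that ring, neutral, with no formal charge anywhere. It is five-membered, with one nitrogen and four carbons. N3-C6 drops to a single bond. C7-C5 drops to a single bond too, and C2-C7 rises to a double bond, the carbon-carbon double bond of the new ring. On the reacting atoms: a methyl group stands on C7, and an ortho-fluorophenyl group stands on N3, its fluorine on the aryl carbon next to the one attached to N3. Hydrogens as drawn: two each on C5 and C6, one on C2, none on C7. The two reaction energies told here are taken between the reactant and the product, each at its lowest located minimum, as the product side's energy less the reactant side's; in this class one molecule becomes another; energies, geometries and harmonic frequencies alike come from B3LYP-D3(BJ)/def2-SVP, gas phase. The correction of this step is +2.1 kcal/mol: its reaction energy is -45.7 kcal/mol in electronic energy and -43.6 kcal/mol with zero-point energy. Every vibration keeps some energy even at absolute zero, its zero-point energy; as many molecules leave as entered, and what changes is how stiff the vibrations are. Whatever the class, over 14,077 computed steps in which one molecule becomes another, the largest with 26 non-hydrogen atoms, the correction has a median of 0.0 kcal/mol, and four in five lie between -0.9 kcal/mol and +1.8 kcal/mol; for a step whose class is not counted, that gives: the electronic reaction energy as it stands, margin 1.8 kcal/mol. Within the class, over 124 counted steps, the correction has its median at +2.1 kcal/mol; +1.8 kcal/mol to +2.5 kcal/mol holds four of five; this step's own correction lies inside that range. To estimate the reaction energy with zero-point energy of a further step of this class, add 2.1 kcal/mol to its electronic reaction energy and allow 0.4 kcal/mol (how far that range reaches from its median); neither margin says how accurate a reaction energy is at this level: each measures the spread of the correction. On this step the coarser rule adds nothing: -45.7 kcal/mol against -43.6 kcal/mol computed, 2.1 kcal/mol apart, outside the coarser rule's margin of 1.8 kcal/mol. The class's rule on this step: -45.7 kcal/mol plus 2.1 kcal/mol gives -43.6 kcal/mol, which is the computed value to the tenth; of the two the class's rule lands nearer.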